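The reactant `OCC#C[C@H]1CN1` is an aziridine whose substituted ring carbon carries an alkyne, and the alkyne ends in a hydroxymethyl group. In the labelled drawing `N1[C@@H]([C:2]#[C:9][CH2:4][OH:8])[CH2:7]1`, C7 is the methylene carbon of the aziridine and bears H7. C2 is the alkyne carbon attached to the ring, C9 is its partner, and C4 is the methylene carbon that holds the hydroxyl oxygen O8. The products are `[CH2:4]=[C:9]=[C:2]1[C@H:7]2N[C@@H]12` and water. Four bonds must change as drawn: C2-C7 forms, O8-H7 forms, C7-H7 breaks and O8-C4 breaks. C2 and C7 are both attached to the same aziridine carbon, so the new bond closes a second three-membered ring that shares an edge with the aziridine. In the drawn product C2, C9 and C4 make up an allene outside that ring. The reacting atoms H7, C7, C2, C9, C4 and O8 form a ring of six atoms in the transition state.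

What would one expect from these structures alone? The forecaster reasoned that the bicyclic product, the rigid ring from which the hydrogen must leave and the unactivated nature of the carbon-hydrogen bond should all push the barrier well above that of an ordinary elimination. It reasoned that an unprotonated hydroxyl group should leave poorly, and that its only proton would arrive from C7. The forecaster therefore expected the carbon-oxygen bond to stretch first, with hydrogen transfer and ring closure to come afterwards. The forecaster concluded that the path would run in two stages, and that the transition state would be late.

Two conventions are needed to follow the path. On energies, unless something else is named, an energy here is an electronic energy at B3LYP-D3(BJ)/def2-SVP in the gas phase, and a barrier is counted from the minimum at the reactant end of the path. On the bonds, bond orders are Wiberg bond orders in the IAO basis.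

The place to look at the reactant end is the gap between O8 and H7 and the gap between C2 and C7, across which the six-atom ring has to close. The calculation gives that at 2% of the stretch of the path in which the bonds change the electronic energy at B3LYP-D3(BJ)/def2-SVP in the gas phase is 29.1 kcal/mol above the minimum at the reactant end of the path, with C2-C7 at 2.30 Å (bond order 0.04), O8-H7 at 1.87 Å (0.05), C7-H7 at 1.09 Å (0.90), O8-C4 at 1.55 Å (0.91).

Where along this stretch does the summit lie? According to the calculation, the transition state comes at 45% of the stretch of the path in which the bonds change. For its height the calculation gives a barrier of 85.6 kcal/mol in electronic energy above the minimum at the reactant end of the path at B3LYP-D3(BJ)/def2-SVP in the gas phase. Single-point energies on the same geometries give a barrier of 91.0 kcal/mol in electronic energy above the minimum at the reactant end of the path at ωB97M-V/def2-TZVP//B3LYP-D3(BJ)/def2-SVP in the gas phase. On the height, the blind forecast of 82.0 kcal/mol for the barrier in electronic energy above the minimum at the reactant end of the path at B3LYP-D3(BJ)/def2-SVP in the gas phase came out 3.6 kcal/mol too low. On the position of the summit, the blind forecast that the transition state would be late does not hold: judged by how far the bond changes have come, the transition state is central.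

Do the four bonds change as one event, or in sequence? The hydrogen is the natural thing to follow, together with the ring closure at the carbon it leaves. The calculation finds that along the path C7-H7 changes before C2-C7. For the two bonds to the hydrogen itself, along the path C7-H7 and O8-H7 change together. On the leaving group against the hydrogen, the blind forecast that O8-C4 would change before C7-H7 along the path stays open: the calculation does not settle it. On the shape of the path, the forecast that the path would run in two stages does not hold: the path runs in one stage.

What remains is the product end, where the points of interest are the length of the new ring bond and the distance of the water molecule from C4. There the calculation gives that at 98% of the stretch of the path in which the bonds change the electronic energy at B3LYP-D3(BJ)/def2-SVP in the gas phase is 57.9 kcal/mol above the minimum at the reactant end of the path, with C2-C7 at 1.54 Å (bond order 0.88), O8-H7 at 0.97 Å (0.83), C7-H7 at 1.95 Å (0.04), O8-C4 at 2.54 Å (0.03).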